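In `C[C:10]([CH-:8][N+:9](c1cccnc1)=[CH2:5])=[C:2](C)[CH3:6]>>C/[C:10](=[CH:8]/[N:9](c1cccnc1)[CH3:5])[C:2](C)=[CH2:6]`, the carbon C5 is a methylene end on the nitrogen N9, and N9 also carries a pyridine ring, bonded through one of the ring carbons, and the carbon C8. The carbon C6 is a methyl group on C2, and H6 is one of its three hydrogens.

The step drawn here, read from left to right, is a [1,6] shift of hydrogen from a methyl group, cis to the dipole on the far carbon of the vinyl group, to the methylene end of a vinyl azomethine ylide, giving an N-methyl-1-aminodiene.

The reactant `[CH2:5]=[N+:9]([CH-:8][C:10](C)=[C:2](C)[CH3:6])c1cccnc1` has no net charge but carries two formal charges, plus on N9 and minus on C8, and C8 bears one hydrogen. N9 is double-bonded to C5. C8 is singly bonded to C10, which bears a methyl group and is double-bonded to C2. C2 bears another methyl group in addition to C6.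

H6 passes from C6 to C5: H6-C5 is the new bond on the product side, and H6-C6 is gone. C6-C2 rises to a double bond. C10-C8 rises to a double bond. C2-C10 drops to a single bond. N9-C5 drops to a single bond.

The product `[CH2:6]=[C:2](C)/[C:10](C)=[CH:8]\[N:9]([CH3:5])c1cccnc1` carries no formal charges. Its C5 is a methyl group on N9, and its C6 is the methylene end of the diene.

The two levels differ in how the energy is computed, not in the structures: the geometries are those of B3LYP-D3(BJ)/def2-SVP; all energies are electronic energies in the gas phase; reaction energies are differences between the reactant and the product, each at its lowest located minimum. For this step the calculation gives a reaction energy of -31.5 kcal/mol at M06-2X/def2-TZVP and of -32.1 kcal/mol at ωB97M-V/def2-TZVP; the shift is -0.6 kcal/mol. Within the class, over 127 counted steps, shifts run from -2.6 kcal/mol to -1.0 kcal/mol in eight cases of ten, with a median of -1.7 kcal/mol; this step is among those counted and lies over that span. Given a further step of the class, the estimate of the reaction energy at ωB97M-V/def2-TZVP is the value at M06-2X/def2-TZVP less 1.7 kcal/mol, usually to within 0.9 kcal/mol, as far as that span reaches from the median; it is the shift's spread that the margin measures: how near either level comes to the true value is another matter; a margin of more than half the median (0.9 kcal/mol on 1.7 kcal/mol) leaves the sign of the shift settled in eight cases of ten and its size open between -2.6 kcal/mol and -1.0 kcal/mol: what carries over is which way, not how far. On this step: -31.5 kcal/mol less 1.7 kcal/mol gives -33.2 kcal/mol; the calculation at ωB97M-V/def2-TZVP has -32.1 kcal/mol, 1.1 kcal/mol away, outside the margin; taken over unchanged, the value at M06-2X/def2-TZVP would lie 0.6 kcal/mol from the one at ωB97M-V/def2-TZVP: closer than the rule's estimate.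

How often such an estimate holds was counted on some computed cases of the class; for further cases it may hold less often.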